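In `CC[C:10]1=[CH:6][CH:9]=[CH:4][CH2:8][S:2](=O)(=O)[CH2:7]1>>CC[C:10](/[CH:6]=[CH:9]\[CH:4]=[CH2:8])=[CH2:7].O=[S:2]=O` two bonds have to break, C8-S2 and C7-S2, and the six ring carbons stay joined as one open chain. As drawn, from left to right, this step is a cheletropic loss of sulfur dioxide from a 2,7-dihydrothiepine 1,1-dioxide to a hexa-1,3,5-triene whose middle double bond is cis along the chain.

Start with the reactant, `CC[C:10]1=[CH:6][CH:9]=[CH:4][CH2:8][S:2](=O)(=O)[CH2:7]1`. It is a seven-membered ring of six carbons and one sulfur, and the sulfur, S2, carries two oxygens, each drawn with a double bond. Walk round the ring from S2: C8 is a methylene; then C4, C9 and C6 each carry one hydrogen; C10 carries the ethyl group; and C7 is a second methylene that closes the ring back onto S2. The two ring double bonds are drawn at C6-C10 and C4-C9, with the single bond C9-C6 between them.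

Both carbons that hold on to sulfur are therefore methylene carbons, and each is bonded to one end of that diene unit. Their neighbours tell them apart. C7 is bonded to C10, the carbon with the ethyl group, while C8 is bonded to C4, which holds one hydrogen. The ethyl group is the one substituent on the ring carbons, and it sits on C10, next to C7. The carbons bonded to sulfur bear hydrogens alone.

Now the products. S2 departs with both its oxygens as sulfur dioxide, `O=S=O`. The carbon part opens up to `CC[C:10](/[CH:6]=[CH:9]\[CH:4]=[CH2:8])=[CH2:7]`. In this chain C8-C4 rises to a double bond, C9-C6 rises to a double bond and C10-C7 rises to a double bond, while C4-C9 drops to a single bond and C6-C10 drops to a single bond. Every carbon keeps the hydrogens it has in the reactant, and the ethyl group stays on C10, which now carries the methylene end C7 as its double-bond partner. The other end of the chain is the methylene C8. As a bench chemist I want one thing from the path: how far have the two bonds to sulfur gone when it reaches its top, and how does that compare with similar steps?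

At B3LYP-D3(BJ)/def2-SVP in the gas phase: electronic energies, counted from the minimum at the reactant end of the path; a bond's progress is the share made of its change in Wiberg bond order between the path's two ends. The step has a barrier of 20.6 kcal/mol and a reaction energy of +12.9 kcal/mol. At the saddle point C8-S2 measures 2.51 Å (bond order 0.20) and C7-S2 measures 2.22 Å (bond order 0.36). At the saddle point the two breaking bonds have come 64% of their way on the mean; its class, 106 steps computed alike, has a median of 64%, with eight of ten from 59% to 67%: this step lies inside that span. Halved at the median of their reaction energies, +12.3 kcal/mol, these steps show a median of 63% at the saddle points of the less uphill half and of 65% in the other half: 2 points apart, the less uphill half the less far along, but step by step the tie is weak (a correlation of +0.47 between reaction energy and progress; under +0.50): in this class the two halves do not part clearly; this step is of the more uphill half. Three classes computed alike, in the order of their median reaction energies, each with that median and with the median of how far the bonds have come at its saddle points: 104 steps of the kind a 1,5-electrocyclisation of a C-vinyl azomethine ylide: -41.0 kcal/mol, 31%; 71 steps of the kind a 1,3-dipolar cycloaddition of a diazo compound to a carbonyl group: -10.6 kcal/mol, 42%; this step's own class, 106 steps: +12.3 kcal/mol, 64%. Within 5 points of the median of this step's class: there lie eight of ten or more of its steps, and so much a next step of the class has to allow for. With the geometries unchanged, a better level, ωB97M-V/def2-TZVP, gives this step a barrier of 37.3 kcal/mol and a reaction energy of +24.4 kcal/mol. At ωB97M-V/def2-TZVP the median reaction energy for this step's class would be about +22 kcal/mol in place of +12.3 kcal/mol.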